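In `C=C(C)[N+:1](N)([O-:2])[CH2:5]O` the reacting nitrogen N1 carries four substituents and a formal positive charge. These substituents are an isopropenyl group, an amino group, the oxide oxygen O2 with its formal negative charge, and the methylene carbon C5, which itself bears a hydroxyl group. O2 and C5 are both attached to N1 and are not bonded to each other. In the product `C=C(C)[N:1](N)[O:2][CH2:5]O` the formal charges are gone, N1 keeps three substituents, and C5 is attached to O2, which stands between N1 and C5. Reading one drawing against the other, C5-N1 breaks and C5-O2 forms, while the N1-O2 bond is drawn single on both sides. The hydroxymethyl group thus passes from nitrogen to the neighbouring oxygen in the same step, and the isopropenyl and amino groups remain where they were.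

The drawings settle which bonds change and leave the energies open. How high is the barrier for this shift between two adjacent atoms? How does the energy of the neutral product stand against that of the charge-separated reactant? And how far does each answer depend on the level chosen? A convention is needed at this point: barriers are counted from the minimum at the reactant end of the path; unless something else is named they are given in electronic energy, in the gas phase, at B3LYP-D3(BJ)/def2-SVP. The saddle point and both minima were optimised at that level, and every other level discussed below is a single-point evaluation on those structures.

For the shift of C5 the optimisation level yields a 52.1 kcal/mol barrier in electronic energy above the minimum at the reactant end of the path at B3LYP-D3(BJ)/def2-SVP in the gas phase. The accompanying quantity for the two minima is a reaction energy in electronic energy between the minima at the two ends of the path at B3LYP-D3(BJ)/def2-SVP in the gas phase that comes to -14.5 kcal/mol.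

The nearest relative by name leaves out the dispersion correction and keeps the basis set. Here the calculation finds a 50.8 kcal/mol barrier in electronic energy above the minimum at the reactant end of the path at B3LYP/def2-SVP//B3LYP-D3(BJ)/def2-SVP in the gas phase. Set against the reference, in electronic energy in the gas phase, the change from B3LYP-D3(BJ)/def2-SVP to B3LYP/def2-SVP//B3LYP-D3(BJ)/def2-SVP lowers the barrier, counted from the minimum at the reactant end of the path, by 1.3 kcal/mol. For the two minima this level has a reaction energy in electronic energy between the minima at the two ends of the path at B3LYP/def2-SVP//B3LYP-D3(BJ)/def2-SVP in the gas phase that comes to -16.8 kcal/mol.

The two remaining levels share a triple-zeta basis set. One of them assigns to the step a 55.4 kcal/mol barrier in electronic energy above the minimum at the reactant end of the path at M06-2X/def2-TZVP//B3LYP-D3(BJ)/def2-SVP in the gas phase. As for the difference, in electronic energy in the gas phase, the change from B3LYP-D3(BJ)/def2-SVP to M06-2X/def2-TZVP//B3LYP-D3(BJ)/def2-SVP raises the barrier, counted from the minimum at the reactant end of the path, by 3.3 kcal/mol. Its result for the two minima is a reaction energy in electronic energy between the minima at the two ends of the path at M06-2X/def2-TZVP//B3LYP-D3(BJ)/def2-SVP in the gas phase that comes to -13.2 kcal/mol.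

The other triple-zeta level returns a 53.5 kcal/mol barrier in electronic energy above the minimum at the reactant end of the path at ωB97M-V/def2-TZVP//B3LYP-D3(BJ)/def2-SVP in the gas phase. Relative to the geometry's own level, in electronic energy in the gas phase, the change from B3LYP-D3(BJ)/def2-SVP to ωB97M-V/def2-TZVP//B3LYP-D3(BJ)/def2-SVP raises the barrier, counted from the minimum at the reactant end of the path, by 1.4 kcal/mol. The end points of the path are then separated by a reaction energy in electronic energy between the minima at the two ends of the path at ωB97M-V/def2-TZVP//B3LYP-D3(BJ)/def2-SVP in the gas phase that comes to -13.1 kcal/mol.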